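I start with the drawing. Here is the step: `c1cc[c:2]([N+:7]#[C-:6])c(C2OCCO2)c1>>c1cc[c:2]([C:6]#[N:7])c(C2OCCO2)c1`. C2 is a ring carbon. It carries N7, and N7 carries C6 at the end of the chain. On the left N7 has the positive formal charge and C6 the negative one. The ring neighbour of C2 bears a dioxolane group. That group is a five-membered ring with two oxygens. On the right C6 sits on C2, and N7 is the end atom. I commit to the bond changes: C2-C6 forms, and C2-N7 breaks. As drawn, from left to right, this step is a rearrangement of an isocyanide to a nitrile.

What would someone expect with only these structures in hand? The forecaster pictured the aryl group shifting along the triple bond. The forecaster reasoned that a carbene-like terminal carbon gives way to a triply bonded carbon, so the product should lie well downhill. It thought the ring's pi system should help the migrating carbon. It reasoned that a strong carbon-nitrogen sigma bond would be largely broken before the new bond is well formed. The forecaster judged that the acetal group should have only a minor effect on the ring. From there it guessed a barrier close to that of a plain aryl isocyanide, along with a clearly negative reaction energy.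

Now I need real energies, and I fix the convention. What follows is electronic energy at ωB97M-V/def2-TZVP on geometries from B3LYP-D3(BJ)/def2-SVP in the gas phase wherever nothing else is named, with each barrier counted from the reactant at its lowest located minimum. For the saddle point, the calculation has a 37.7 kcal/mol barrier in electronic energy above the reactant at its lowest located minimum at ωB97M-V/def2-TZVP//B3LYP-D3(BJ)/def2-SVP in the gas phase. The blind forecast of 35.0 kcal/mol for the barrier in electronic energy above the reactant at its lowest located minimum at ωB97M-V/def2-TZVP//B3LYP-D3(BJ)/def2-SVP in the gas phase came out 2.7 kcal/mol too low.

Next I look at the two ends of the step. The computed balance between them is a reaction energy of -20.7 kcal/mol in electronic energy between the separate, relaxed molecules of the two sides at ωB97M-V/def2-TZVP//B3LYP-D3(BJ)/def2-SVP in the gas phase. The blind forecast of -22.0 kcal/mol for the reaction energy in electronic energy between the separate, relaxed molecules of the two sides at ωB97M-V/def2-TZVP//B3LYP-D3(BJ)/def2-SVP in the gas phase came out 1.3 kcal/mol too low, which counts as a hit.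

Where does the count begin? The minimum at the reactant end of the path is a starting point of its own. Measured from there, the same saddle point stands at a 37.3 kcal/mol barrier in electronic energy above the minimum at the reactant end of the path at ωB97M-V/def2-TZVP//B3LYP-D3(BJ)/def2-SVP in the gas phase.

Now I hold the structures still and change the method. Keeping the structures of the saddle point and of the minima on both sides as B3LYP-D3(BJ)/def2-SVP gave them, the barrier in electronic energy above the reactant at its lowest located minimum in the gas phase is 42.7 kcal/mol at B3LYP-D3(BJ)/def2-SVP, 40.6 kcal/mol at B3LYP-D3(BJ)/def2-TZVP, 38.4 kcal/mol at M06-2X/6-31G(d), 42.2 kcal/mol at ωB97X-D/def2-SVP and 37.7 kcal/mol at ωB97M-V/def2-TZVP. I take each change against the geometry's own level in turn. The basis comes first. In electronic energy in the gas phase, the change from B3LYP-D3(BJ)/def2-SVP to B3LYP-D3(BJ)/def2-TZVP//B3LYP-D3(BJ)/def2-SVP lowers the barrier, counted from the reactant at its lowest located minimum, by 2.1 kcal/mol. Then I swap the functional and the basis. In electronic energy in the gas phase, the change from B3LYP-D3(BJ)/def2-SVP to M06-2X/6-31G(d)//B3LYP-D3(BJ)/def2-SVP lowers the barrier, counted from the reactant at its lowest located minimum, by 4.3 kcal/mol. One more swap remains. In electronic energy in the gas phase, the change from B3LYP-D3(BJ)/def2-SVP to ωB97X-D/def2-SVP//B3LYP-D3(BJ)/def2-SVP moves the barrier, counted from the reactant at its lowest located minimum, by 0.5 kcal/mol, which counts as about the same.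

Last comes the medium, and I go through the continuum models one at a time. Going from the gas phase to a conductor-like polarizable continuum model of acetonitrile at B3LYP-D3(BJ)/def2-SVP, in electronic energy, moves the barrier, counted from the reactant at its lowest located minimum, by 0.0 kcal/mol, which counts as about the same. I stay with that solvent and try its second model. Going from the gas phase to the SMD (solvation model based on density) continuum model of acetonitrile at B3LYP-D3(BJ)/def2-SVP, in electronic energy, moves the barrier, counted from the reactant at its lowest located minimum, by 0.4 kcal/mol, which counts as about the same. Then I change the solvent. Going from the gas phase to a conductor-like polarizable continuum model of toluene at B3LYP-D3(BJ)/def2-SVP, in electronic energy, moves the barrier, counted from the reactant at its lowest located minimum, by 0.0 kcal/mol, which counts as about the same. One model is left. Going from the gas phase to the SMD (solvation model based on density) continuum model of toluene at B3LYP-D3(BJ)/def2-SVP, in electronic energy, moves the barrier, counted from the reactant at its lowest located minimum, by 0.0 kcal/mol, which counts as about the same.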